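Start with what sits on the reacting atoms in `N#Cc1cccc(-[n:7]2[n:6][n:9][c:4](-c3ccccc3)[n:2]2)c1>>N#Cc1cccc([N-:7][N+:2]#[C:4]c2ccccc2)c1.[N:6]#[N:9]`: C4 carries a phenyl group, and N7 carries a benzene ring with a cyano group on it. The step drawn here, read from left to right, is a loss of dinitrogen from a 2,5-disubstituted tetrazole to a nitrile imine.

What do you have in the reactant? You have a five-membered ring of four nitrogens and one carbon. Walk round it: N7 is bonded to N6, N6 to N9, N9 to C4, C4 to N2, and N2 back to N7. Which ring atoms bear a substituent? Two of them, C4 and N7, and you have met both groups. N6, N9 and N2 bear none, and no ring atom bears a hydrogen. On the benzene ring at N7, the cyano group stands meta to the tetrazole, with one ring carbon between the two points of attachment. That cyano group and the phenyl group on C4 take no part in the bonds that change.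

Which bonds change, then? Two ring bonds break: C4-N9 and N7-N6. Each of them ends at the N6-N9 pair, and that pair leaves as the second product, `[N:6]#[N:9]`, where N6-N9 is drawn as a triple bond. What remains of the ring is the open chain of N7, N2 and C4, `N#Cc1cccc([N-:7][N+:2]#[C:4]c2ccccc2)c1`. What is new in it? C4-N2 is drawn as a triple bond, N2 bears a positive formal charge, and N7 bears a negative formal charge next to its cyano-substituted benzene ring.

Gas phase, electronic energies, barriers from the reactant at its lowest located minimum; the geometries come from B3LYP-D3(BJ)/def2-SVP. Between B3LYP/def2-SVP and B3LYP-D3(BJ)/def2-SVP this step's barrier moves by 0.0 kcal/mol: from 36.8 kcal/mol to 36.8 kcal/mol. That move has a median of -0.1 kcal/mol in its class (171 steps computed alike) and runs from -0.6 kcal/mol to +0.2 kcal/mol in eight of ten: this step lies inside that span. A small median move, -0.1 kcal/mol: what counts on a next step of this class computed alike is the allowance, 0.5 kcal/mol around the barrier at B3LYP/def2-SVP with the median added: it held in eight of ten or more of these steps. On this step itself 36.8 kcal/mol with the median added gives 36.7 kcal/mol, 0.1 kcal/mol from the 36.8 kcal/mol at B3LYP-D3(BJ)/def2-SVP: within that allowance; with nothing added the two barriers lie 0.0 kcal/mol apart; this step is one of the 171 steps counted.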